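Student: How high is the barrier of this step, when one saddle point seems to carry so many numbers?

Tutor: Begin with the ring of five atoms in which the bonds change, and read it from the reaction as drawn: `COC(=O)[C:9]#[N+:1][N-:4]C.CC[N:3]=[C:5]=S>>CC[n:3]1[c:9](C(=O)OC)[n:1][n:4](C)[c:5]1=S`. One partner supplies C9, N1 and N4, the other N3 and C5. Two bonds form, C9-N3 and N4-C5, and the ring closes with the ester group on C9, the methyl group on N4, the ethyl group on N3 and the sulfur on C5.

As drawn, from left to right, this step is a 1,3-dipolar cycloaddition of a nitrile imine to an isothiocyanate. This way round at the carbon-nitrogen double bond is one of several ways in which these two partners could add: at either double bond of the isothiocyanate group, and either way round at each; calculation alone does not settle which way such partners take in an experiment.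

Three questions are open. How high is the saddle point? What becomes of that figure from one kind of energy to the next? From where is it counted?

Here the level is ωB97M-V/def2-TZVP//B3LYP-D3(BJ)/def2-SVP in the gas phase, energies are told in electronic energy and a barrier is measured from the separated molecules, save where something else is named. The step then has a 14.6 kcal/mol barrier at ωB97M-V/def2-TZVP//B3LYP-D3(BJ)/def2-SVP in the gas phase, in electronic energy, above the separated molecules. The next kind of energy brings a 15.3 kcal/mol barrier at ωB97M-V/def2-TZVP//B3LYP-D3(BJ)/def2-SVP in the gas phase, in electronic energy with zero-point energy, above the separated molecules. One rung on comes a 14.8 kcal/mol barrier at ωB97M-V/def2-TZVP//B3LYP-D3(BJ)/def2-SVP in the gas phase, in enthalpy, above the separated molecules. After that stands a 28.7 kcal/mol barrier at ωB97M-V/def2-TZVP//B3LYP-D3(BJ)/def2-SVP in the gas phase, in free energy (harmonic, 1 atm), above the separated molecules.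

The treatment of low modes after Grimme gives each vibration an entropy between that of a harmonic oscillator and that of a free rotor, the closer to the rotor the softer the vibration, while zero-point energy and enthalpy stay harmonic. With that treatment the calculation has a 29.0 kcal/mol barrier at ωB97M-V/def2-TZVP//B3LYP-D3(BJ)/def2-SVP in the gas phase, in free energy (low modes after Grimme, 1 atm), above the separated molecules. The standard state is the last variation, and here we meet a 26.8 kcal/mol barrier at ωB97M-V/def2-TZVP//B3LYP-D3(BJ)/def2-SVP in the gas phase, in free energy (harmonic, 1 M), above the separated molecules. Beside it stands a 27.1 kcal/mol barrier at ωB97M-V/def2-TZVP//B3LYP-D3(BJ)/def2-SVP in the gas phase, in free energy (low modes after Grimme, 1 M), above the separated molecules.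

So far the count has begun at the separated molecules. The complex of the two partners is a starting point too, and from it the step has a 19.6 kcal/mol barrier at ωB97M-V/def2-TZVP//B3LYP-D3(BJ)/def2-SVP in the gas phase, in electronic energy, above the complex of the two partners. The same zero carries a 22.6 kcal/mol barrier at ωB97M-V/def2-TZVP//B3LYP-D3(BJ)/def2-SVP in the gas phase, in free energy (harmonic, 1 atm), above the complex of the two partners.

The gap between the two zeros can also be told directly. Counted from the complex of the two partners the barrier in electronic energy at B3LYP-D3(BJ)/def2-SVP in the gas phase is 7.4 kcal/mol higher than counted from the separated molecules. The depth of the complex is no sharp number here: in a double-zeta basis close partners borrow each other's basis functions, and that lowers both the complex and the transition state by a few kcal/mol against the separated molecules.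

Now to where the step leads. The step has a reaction energy of -74.5 kcal/mol at B3LYP-D3(BJ)/def2-SVP in the gas phase, in electronic energy, between the minima at the two ends of the path. The calculation also finds a reaction energy of -80.6 kcal/mol at ωB97M-V/def2-TZVP//B3LYP-D3(BJ)/def2-SVP in the gas phase, in electronic energy, between the minima at the two ends of the path.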